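`C/[C:8](c1c(F)c(F)c(F)c(F)c1F)=[S+:7]\[O-:4].C[C:6]#[C:2]Br>>C[C@@:8]1(c2c(F)c(F)c(F)c(F)c2F)[S:7][O:4][C:6](C)=[C:2]1Br`

`C/[C:8](c1ccc(C#N)cc1)=[S+:7]\[O-:4].C[C:6]#[C:2]Br>>C[C@:8]1(c2ccc(C#N)cc2)[S:7][O:4][C:6](C)=[C:2]1Br`

One class holds both reactions shown: taken from left to right as drawn, either one is a 1,3-dipolar cycloaddition of a sulfine (a thiocarbonyl oxide) to an alkyne.

The one change between the two reactions is the group on C8: a pentafluorophenyl group in the pentafluorophenyl member, a 4-cyanophenyl group in the 4-cyanophenyl member. In the first, five fluorine atoms cover every ring carbon that can carry one; in the second, the cyano group stands on the ring carbon opposite the one bonded to C8.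

Two molecules stand on the left-hand side of each reaction. One is the sulfine: C8 bears a methyl group and the changed group and is double-bonded to S7, which carries a formal positive charge, while O4 on S7 carries a formal negative charge. The other is the alkyne, with bromine on C2, a methyl group on C6, and a triple bond between C2 and C6.

One molecule stands on the right-hand side: a five-membered ring of C8, S7, O4, C6 and C2, with the formal charges gone. For both members, two bonds form, C8-C2 and O4-C6. C8-S7 drops to a single bond, and C2-C6 is drawn double where the left-hand side has it triple.

On both sides the changed group is bonded directly to C8, itself one of the atoms whose bonds change.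

Gas phase and electronic energy are common to the four reaction energies; the same structures, those optimised at B3LYP-D3(BJ)/def2-SVP, are used at both levels; a reaction energy is, for both members, the difference between the separate, relaxed molecules of the two sides, left-hand side subtracted from right-hand side; two reaction energies within 1.0 kcal/mol of each other are too close to call; otherwise the more negative one is named as the lower.

At B3LYP-D3(BJ)/def2-SVP the reaction energy of the pentafluorophenyl member is -62.4 kcal/mol and that of the 4-cyanophenyl member -62.7 kcal/mol; neither is named as the lower, since 0.3 kcal/mol is too close to call.

For the reaction energy at ωB97M-V/def2-TZVP the calculation returns -53.6 kcal/mol for the pentafluorophenyl member and -54.8 kcal/mol for the 4-cyanophenyl member: a difference of 1.2 kcal/mol, and the 4-cyanophenyl member lies lower.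

The difference, the 4-cyanophenyl member's reaction energy less the pentafluorophenyl member's, is itself a reaction energy: that of a formal exchange, the 4-cyanophenyl member's reaction run forwards and the pentafluorophenyl member's run backwards.

Between B3LYP-D3(BJ)/def2-SVP and ωB97M-V/def2-TZVP the shifts in reaction energy are +8.8 kcal/mol for the pentafluorophenyl member, +7.9 kcal/mol for the 4-cyanophenyl member; the difference was -0.3 kcal/mol and becomes -1.2 kcal/mol: a change of 0.9 kcal/mol.

For this class the count runs over 566 pairs, which draw on 461 reactions: the median shift of a reaction energy is 11.6 kcal/mol in size, the median change of a difference 0.6 kcal/mol; eight in ten differences change by 1.8 kcal/mol or less; of 435 pairs with a lower member at B3LYP-D3(BJ)/def2-SVP, that member is still the lower at ωB97M-V/def2-TZVP in 374, the other one in none, and the call is too close in 61; the pairs counted for the class include this pair.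

Given a further pair from this class, take the difference as it stands at B3LYP-D3(BJ)/def2-SVP and use that value at ωB97M-V/def2-TZVP: eight pairs out of ten stay within 1.8 kcal/mol; of the 435 ranked pairs the ranking survives in 374; for a single reaction energy the median shift is 11.6 kcal/mol: at least twice a difference's 0.6 kcal/mol; whether either level is right in itself, these counts do not say.

Held against that rule, this pair's difference changes by 0.9 kcal/mol, within the rule's 1.8 kcal/mol; no ranking can be given at B3LYP-D3(BJ)/def2-SVP; at ωB97M-V/def2-TZVP the 4-cyanophenyl member is the lower.

How often such an estimate holds was counted on some computed cases of the class; for further cases it may hold less often.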